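How high is the barrier to turning this amide, and what else has to move along the way? We put the molecule on the board: `c1ccn[c:3]([n:2]1)[NH:6][C:1](=[O:4])[c:7]1c2c(nc(c1)-c1ccsc1)n(nc2)C(C)C`. We begin with the ring system, where a pyrazole ring is fused to a pyridine ring. An isopropyl group sits on one pyrazole nitrogen, and a thiophene ring hangs from the pyridine ring. At C7 of that pyridine ring we find the carbonyl carbon C1, which carries O4 and is bonded to N6. No bond forms or breaks: this is a rotation around the carbon-nitrogen bond of an N-aryl amide. On N6 we count two further partners, H6 and C3. The atom C3 belongs to a pyrimidine ring, where it stands between two ring nitrogens, and N2 is one of them. OrbMol v2 (a neural network potential) yielded energies and coordinates. Now we write our questions beside the drawing. Where do H6 and C3 stand relative to O4 at each end of the motion? How do they get past O4? How far does each dihedral angle travel? Does C1-N6 stretch on the way over, and do C1-O4 and C1-C7 respond? Does N6 keep its shape? Do the fused rings and the pyrimidine ring join in? What do the energies say in each direction?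

We take the two groups on N6 first. In the first minimum H6 stands on the side of O4, and in the second minimum C3 does. At the saddle point both groups on N6 lean toward O4, one on each face of the carbonyl plane. In the first minimum the dihedral angle O4-C1-N6-H6 is about 15°, at the transition state 79°, in the second minimum about 165°. In the first minimum the dihedral angle O4-C1-N6-C3 is about -155°, at the transition state -63°, in the second minimum about -5°. Now we turn to the bonds around C1. C1-N6 measures 1.44 Å at the transition state, against 1.39 Å in the first minimum and 1.38 Å in the second minimum. C1-O4 reads 1.20 Å at the transition state, against 1.21 Å in the first minimum and 1.20 Å in the second minimum. C1-C7 goes from 1.50 Å in the first minimum to 1.49 Å in the transition structure and to 1.51 Å in the second minimum. OrbMol v2 mimics ωB97M-V in def2-TZVPD. The angle sum at N6 goes from 359° in the first minimum to about 350° at the transition state and to 359° in the second minimum. Next we watch the neighbours on both sides of the moving bond. The group joined through C7-C1 turns as well, and a turn about N6-C3 comes with the motion. The twist about N6-C3 (zero when flat) is about 15° in the first minimum, about 30° at the transition state and about 15° in the second minimum.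

We finish the board with the energies. Gas-phase electronic energy is meant, measured from the starting form. For the turn from the first form, we write down a barrier of 9.8 kcal/mol. The path began from one starting conformer. Beside it we enter a return barrier of 8.4 kcal/mol. Counted from the start, the final form is 1.4 kcal/mol higher. Just one of the two paths over the top was followed.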